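The forecaster could see the drawn structures, the list of changing bonds, the level and the medium; it could see no number from the calculation. The reactant `C[O:8][C:1](N)=[C:4](C)[CH3:2]` has a double bond between C1 and C4. C1 bears a methoxy group through O8 and an amino group, and C4 bears two methyl groups, one of which is C2. The products are `C[O:8][CH3:2]` and `C[C:4]#[C:1]N`. Set side by side, the drawings show what changes: C2-O8 forms, C2-C4 breaks, C1-O8 breaks, and in the product C1 and C4 are drawn with a triple bond. The four atoms C1, C4, C2 and O8 make up a ring of four at the saddle point.

The forecaster reasoned that handing a saturated carbon from one atom to another is costly by nature. It reasoned that the four-membered ring offers poor angles, so that the electrons should not reorganise smoothly. The amino group was thought to help by feeding the developing triple bond and by steadying positive character on C1, but the forecaster judged that such help would only trim the barrier. The forecaster argued that a triple bond and an ether should be worth less than the bonds given up, so the reaction was expected to cost energy. From this the forecaster concluded that the transition state should look like the products. For the geometry, the forecaster pictured the bond from C1 to O8 as well stretched. It expected the bond from C2 to C4 to be stretched further, since the methyl group should by then be mostly handed to oxygen.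

Now the geometry of the saddle point itself. The calculation gives lengths of 1.89 Å for C2-O8 and 2.50 Å for C2-C4 and 1.47 Å for C1-O8 at the transition state. To judge how much of each bond remains, a measure of bonding is needed: the bond orders are of Wiberg's kind, in the IAO basis and the charges are IAO charges, at B3LYP-D3(BJ)/def2-SVP on the data set's geometries. On the two breaking bonds, the bond order of C1-O8 at the transition state, 0.80, is larger than that of C2-C4, 0.41. For the forming bond the calculation gives a bond order of 0.45 for C2-O8 at the transition state, and for the fourth side of the ring it gives a bond order of 1.93 for C1-C4. Expressed as shares of the whole change, C2-C4 stands at 59% of its change in bond order, and C1-O8 stands at 18% of its change in bond order. For the new bond to oxygen, C2-O8 stands at 45% of its change in bond order. For the ring as a whole, on average the three forming and breaking bonds stand at 41% of their change in bond order. The unevenness among the bonds is expressed by a synchronicity of 0.72 at the transition state.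

The energies need a convention: the level is B3LYP-D3/TZVP in the gas phase and the energies are given in electronic energy, unless something else is named; a barrier is counted from the reactant as the data set optimised it on its own. The RGD1 data set reports no path followed from this saddle point at a DFT level; it assigned the saddle point to this reaction with a trained classifier; the energies, at B3LYP-D3/TZVP, are the set's own, and the bond orders and charges are ours, at B3LYP-D3(BJ)/def2-SVP on the set's geometries. The calculation gives a barrier in electronic energy at B3LYP-D3/TZVP in the gas phase (above the reactant as the data set optimised it on its own) that comes to 114.8 kcal/mol. Between the two sides it gives a reaction energy in electronic energy at B3LYP-D3/TZVP in the gas phase (between the molecules of the two sides, each as the data set optimised it on its own) that comes to 43.8 kcal/mol. For the back reaction there is a reverse barrier of 71.0 kcal/mol in electronic energy at B3LYP-D3/TZVP in the gas phase (above the separate products, each as the data set optimised it on its own).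

The verdicts come item by item. On the barrier: the blind forecast of 78.0 kcal/mol for the barrier in electronic energy at B3LYP-D3/TZVP in the gas phase (above the reactant as the data set optimised it on its own) lies 36.8 kcal/mol under the calculated value. On the carbon-carbon bond of the methyl group: the blind forecast of 2.15 Å for C2-C4 at the transition state is 0.35 Å shorter than the calculated value. On the carbon-oxygen bond at C1: the forecast of 1.85 Å for C1-O8 is 0.38 Å longer than the calculated value. On the position of the saddle point: the blind forecast that the transition state would be late does not hold: this is a central transition state.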